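A: Start from the drawing, `ON=[C:2]=[CH:1][OH:6]`. C1 carries a hydroxyl group through O6 and one hydrogen, H1. Its neighbour C2 is the middle carbon of a cumulated chain and is doubly bonded on its other side to a nitrogen that bears a hydroxyl group of its own.

B: And the product?

A: `[H]/[O+:6]=[C-:1]/[CH:2]=N/O`. The former H1 now sits on C2, and C1 keeps only O6 and C2 as neighbours. C1-H1 breaks and C2-H1 forms. The three atoms C1, C2 and H1 make up the ring of the transition state.

B: What would one say from the structures alone, with no numbers at hand?

A: A forecaster who saw only the structures reasoned that a divalent carbon should lie high above the closed-shell cumulene. It reasoned that the return shift should cost little, so that the forward barrier should be the reaction energy with that small amount on top.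

B: And the place of the transition state?

A: The forecaster expected a late one, since it judged the step to be strongly endothermic. On the sequence, the forecaster argued that H1 starts bonded to C1 alone and would have to stretch away from it before C2 could take hold. It also expected a single passage with no plateau on the way.

B: Then let us walk the path. Conventions, please.

A: On energies, what follows is electronic energy at B3LYP-D3(BJ)/def2-SVP in the gas phase wherever nothing else is named, with each barrier counted from the minimum at the reactant end of the path. On bonding, bond orders are Wiberg bond orders in the IAO basis.

B: Where does H1 stand between its two carbons on the way up?

A: The calculation gives a point for that: 29% into the stretch of the path in which the bonds change, the electronic energy at B3LYP-D3(BJ)/def2-SVP in the gas phase stands at 46.9 kcal/mol above the minimum at the reactant end of the path; C2-H1 is 1.47 Å long (bond order 0.23), C1-H1 is 1.25 Å long (0.64).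

B: How high is the top?

A: The calculation gives a barrier of 52.3 kcal/mol in electronic energy above the minimum at the reactant end of the path at B3LYP-D3(BJ)/def2-SVP in the gas phase. Beside it stands a barrier of 52.4 kcal/mol in electronic energy above the minimum at the reactant end of the path at ωB97M-V/def2-TZVP//B3LYP-D3(BJ)/def2-SVP in the gas phase.

B: Against the estimate from the structures?

A: On the height, the blind forecast of 62.0 kcal/mol for the barrier in electronic energy above the minimum at the reactant end of the path at B3LYP-D3(BJ)/def2-SVP in the gas phase came out 9.7 kcal/mol too high.

B: And where on the path does that top lie?

A: According to the calculation, the transition state lies at 45% of the stretch of the path in which the bonds change. On its character, the blind forecast that the transition state would be late does not hold: judged by how far the bond changes have come, the transition state is central.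

B: Now the two bonds to H1. Does one of them move ahead of the other?

A: On the sequence, the forecast that C1-H1 would change before C2-H1 along the path stays open: the calculation does not settle it.

B: Is there any pause between the changes?

A: On the shape of the path, the forecast that the path would run in one stage holds: along the path the bonds change in one stage.

B: Then the far end. What do the two distances from H1 and the energy look like once the changes are done?

A: The calculation closes the stretch as follows: 100% into the stretch of the path in which the bonds change, the electronic energy at B3LYP-D3(BJ)/def2-SVP in the gas phase stands at 36.2 kcal/mol above the minimum at the reactant end of the path; C2-H1 is 1.12 Å long (bond order 0.85), C1-H1 is 1.96 Å long (0.06). At this level that point lies well below the top, so the return shift costs more than the small amount the forecaster expected.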